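Faced with `C[C:1]#[N+:7][CH2-:6].COC[C:5]#[C:3]C>>COC[C:5]1=[C:3](C)[CH2:6][N:7]=[C:1]1C`, the forecaster thought of a high-energy, very willing dipole meeting a plain alkyne. The step drawn here, read from left to right, is a 1,3-dipolar cycloaddition of a nitrile ylide to an alkyne. Partner A is `[CH2-:6][N+:7]#[C:1]C`, which bears C1, C6 and N7, and partner B is `C[C:3]#[C:5]COC`, which bears C3 and C5.

As drawn, C1 carries a methyl group, C6 is the methylene end of partner A, and N7 stands between them. On partner B, C3 carries a methyl group and C5 a methoxymethyl group. Two bonds form, C1-C5 and C6-C3. In the drawing, C5-C3 and C1-N7 each go from a triple bond to a double bond. The product is a five-membered ring with one nitrogen in it. Around that ring the atoms run C1, C5, C3, C6, N7.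

The forecaster reasoned that neither group on the alkyne would lower its empty orbital much. The eager dipole should keep the barrier low to moderate; the forecaster argued that the unactivated alkyne would raise it somewhat. It judged C6 to be the more nucleophilic and more distortable end of the dipole, probably mistakenly, since a simple nitrile ylide is usually bent and more nucleophilic at its nitrile carbon, here C1. For that reason C6-C3 was expected to be the shorter of the two forming bonds at the transition state. Both forming bonds should still be long at that point, since the forecaster pictured a very reactive dipole and a product lying far downhill. The transition state should therefore come early.

Now the calculated path. The path runs in one stage, through a saddle point with a single imaginary frequency of 319i cm-1. By bond order is meant the Wiberg bond order in the IAO basis, by charge the IAO charge, at B3LYP-D3(BJ)/def2-SVP.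

Geometry comes before energy here. The optimised saddle point has C1-C5 measuring 2.43 Å at the transition state, and the forecast of 2.40 Å for C1-C5 turned out 0.03 Å too short, which counts as a hit. At the other end of partner A, the structure has C6-C3 measuring 2.54 Å, and the forecast of 2.25 Å for C6-C3 turned out 0.29 Å too short. Side by side, C6-C3 at the transition state, 2.54 Å, is longer than C1-C5, 2.43 Å. The forecast that C6-C3 would be the shorter of the two forming bonds does not hold. For scale, the path ends with C1-C5 measuring 1.49 Å at the product end of the path and C6-C3 measuring 1.51 Å. As for the motion over the saddle point, C1-C5 makes up 34% of the stretching of the two forming bonds in the imaginary mode, and C6-C3 makes up 66% of the stretching of the two forming bonds in the imaginary mode.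

With the geometry settled, the question turns to how much of each new bond is already there. The bond order of C1-C5 at the transition state, 0.19, and that of C6-C3, 0.19, are about the same. Counted as progress, C1-C5 has made 18% of its change in bond order at the transition state, and C6-C3 has made 19% of its change in bond order. At the transition state, C6-C3 and C1-C5 are about equally far along, with a synchronicity of 0.98 at the transition state. The two forming bonds have made 19% of their change in bond order on average at the transition state; the blind forecast that the transition state would be early holds: the saddle point is early.

What are the other bonds of the partners doing at that point? Inside the partners, the saddle point has a C5-C3 bond order of 2.57 at the transition state and a C6-N7 bond order of 1.45.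

Next, the electrons. Turning to charge, partner A has given up 0.11 e of charge at the transition state, and partner B has taken up 0.11 e of charge at the transition state. The orbitals of the separate partners start from the HOMO of partner A at -5.3 eV at B3LYP-D3(BJ)/def2-SVP and the HOMO of partner B at -7.0 eV at B3LYP-D3(BJ)/def2-SVP. On the two possible pairings of filled and empty orbitals, the gap from the HOMO of partner B to the LUMO of partner A at B3LYP-D3(BJ)/def2-SVP, 6.8 eV, is larger than the gap from the HOMO of partner A to the LUMO of partner B at B3LYP-D3(BJ)/def2-SVP, 6.2 eV.

How high is the climb, and what does the step pay out at the end? Unless the sentence names something else, read every energy as electronic energy at ωB97M-V/def2-TZVP on geometries from B3LYP-D3(BJ)/def2-SVP in the gas phase and every barrier as measured from the separated molecules. The step as a whole comes out with a reaction energy of -97.0 kcal/mol in electronic energy between the separate, relaxed molecules of the two sides at ωB97M-V/def2-TZVP//B3LYP-D3(BJ)/def2-SVP in the gas phase. A split of the climb comes next: the 9.9 kcal/mol of electronic energy to distort partner A, the 8.2 kcal/mol of electronic energy to distort partner B and the electronic interaction energy of -13.6 kcal/mol between them add up to the barrier of 4.5 kcal/mol in electronic energy above the separated molecules at B3LYP-D3(BJ)/def2-SVP in the gas phase. Between the two partners, the electronic distortion energy of partner B at B3LYP-D3(BJ)/def2-SVP in the gas phase, 8.2 kcal/mol, is smaller than that of partner A, 9.9 kcal/mol. As a correction for the medium, going from the gas phase to the SMD (solvation model based on density) continuum model of toluene at B3LYP-D3(BJ)/def2-SVP, in electronic energy, raises the barrier, counted from the separated molecules, by 2.4 kcal/mol. The companion correction is that going from the gas phase to the SMD (solvation model based on density) continuum model of acetonitrile at B3LYP-D3(BJ)/def2-SVP, in electronic energy, raises the barrier, counted from the separated molecules, by 3.4 kcal/mol. Last comes the height of the barrier across the methods: one set of structures, the saddle point and the minima on both sides as optimised at B3LYP-D3(BJ)/def2-SVP, gives a barrier in electronic energy above the separated molecules in the gas phase of 4.5 kcal/mol at B3LYP-D3(BJ)/def2-SVP, 10.8 kcal/mol at B3LYP/6-31G(d), 5.0 kcal/mol at M06-2X/6-31G(d), 8.4 kcal/mol at M06-2X/def2-TZVP and 8.0 kcal/mol at ωB97M-V/def2-TZVP. The blind forecast of 12.0 kcal/mol for the barrier in electronic energy above the separated molecules at ωB97M-V/def2-TZVP//B3LYP-D3(BJ)/def2-SVP in the gas phase turned out 4.0 kcal/mol too high.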